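The forecaster could see the structures, the bonds that change, the level and the medium. No computed energy, length or charge reached it. The reaction stood before it as `COC(=O)C[N+:8](=[CH2:2])[O-:4].CN(C)[CH:3]=[CH2:6]>>COC(=O)C[N:8]1[CH2:2][C@H:3](N(C)C)[CH2:6][O:4]1`.

The step drawn here, read from left to right, is a 1,3-dipolar cycloaddition of a nitrone to an alkene.

Partner A is `[CH2:2]=[N+:8]([O-:4])CC(=O)OC`, which bears C2, O4 and N8, and partner B is `[CH2:6]=[CH:3]N(C)C`, which bears C3 and C6.

What do the drawn structures settle? Two bonds form, C2-C3 and O4-C6, and they close a ring of five atoms: N8, C2, C3, C6 and O4. The dimethylamino group stands on C3. N8 carries a methylene that bears the ester group.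

What could one expect from the structures alone? The forecaster reasoned that the dimethylamino group would push electron density onto C6 and leave C3 the weaker nucleophilic end. It expected C2 to be the electron-poor end of partner A and O4 its better donor. The forecaster judged that pairing C6 with O4 and C3 with C2 was a poor match. It reasoned that neither forming bond could then run far ahead of the other. The forecaster expected C2-C3 to stay a little longer than O4-C6 at the saddle point. Oxygen should draw somewhat closer to the electron-rich C6. The forecaster expected a barrier above that of a well-matched pairing. The forecaster concluded that the transition state would be central, with both new bonds partly formed.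

Now the saddle point itself: how long are the new bonds there? The optimised structure carries a single imaginary frequency of 452i cm-1, and the path has a single stage. It has C2-C3 measuring 2.16 Å at the transition state.

The forecast of 2.25 Å for C2-C3 was 0.09 Å too long, which counts as a hit.

The carbon-oxygen bond shows O4-C6 measuring 2.06 Å.

The forecast of 2.05 Å for O4-C6 was 0.01 Å too short, which counts as a hit.

The closed ring then has C2-C3 measuring 1.55 Å at the product end of the path and O4-C6 measuring 1.42 Å.

How far have the bonds come? By bond order is meant the Wiberg bond order in the IAO basis, by charge the IAO charge, at B3LYP-D3(BJ)/def2-SVP. The forming bonds stand at a bond order of 0.42 for C2-C3 at the transition state and a bond order of 0.40 for O4-C6. Within the partners the calculation has a bond order of 1.31 for C2-N8, a bond order of 1.42 for C3-C6 and a bond order of 1.20 for N8-O4. C2-C3 stands at 43% of its change in bond order, and O4-C6 stands at 41% of its change in bond order. Over the pair, the two forming bonds have made 42% of their change in bond order on average. The blind forecast that the transition state would be central holds: the saddle point is central.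

Which way does charge move between the partners? Between the frontier orbitals, the gap from the HOMO of partner B to the LUMO of partner A at B3LYP-D3(BJ)/def2-SVP, 4.6 eV, is smaller than the gap from the HOMO of partner A to the LUMO of partner B at B3LYP-D3(BJ)/def2-SVP, 7.2 eV. As for the charge, partner B has given up 0.07 e of charge at the transition state, and partner A has taken up 0.07 e of charge at the transition state.

What does the climb cost? Unless something else is named, barriers are counted from the separated molecules and given in electronic energy, in the gas phase, at ωB97M-V/def2-TZVP//B3LYP-D3(BJ)/def2-SVP. The transition state computed for this step is the exo one. The whole step comes to a -31.4 kcal/mol reaction energy at ωB97M-V/def2-TZVP//B3LYP-D3(BJ)/def2-SVP in the gas phase, in electronic energy, between the separate, relaxed molecules of the two sides. Reshaping the partners and bringing them into contact has its own account: the 19.4 kcal/mol of electronic energy to distort partner A, the 11.0 kcal/mol of electronic energy to distort partner B and the electronic interaction energy of -15.5 kcal/mol between them add up to the barrier of 14.9 kcal/mol in electronic energy above the separated molecules at B3LYP-D3(BJ)/def2-SVP in the gas phase. For the height of the saddle point, the calculation arrives at a barrier of 20.3 kcal/mol at ωB97M-V/def2-TZVP//B3LYP-D3(BJ)/def2-SVP in the gas phase, in electronic energy, above the separated molecules. The blind forecast of 16.0 kcal/mol for the barrier in electronic energy above the separated molecules at ωB97M-V/def2-TZVP//B3LYP-D3(BJ)/def2-SVP in the gas phase was 4.3 kcal/mol too low.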